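How high is the barrier when an iridium hydride hands its hydrogen to this ketone? Here is the step: `Cc1nn(-c2ccc(Cl)cc2Cl)c2c1[C:4](=[O:7])CCC2.[IrH+:1]<-1<-2<-3<-4<-5([N:3](S(=O)(C)=O)CC[NH2:5]5)<-[c]5(C)[c]4(C)[c-]3(C)[c]2(C)[c]51C>>Cc1nn(-c2ccc(Cl)cc2Cl)c2c1[C@H:4]([OH:7])CCC2.[Ir+:1]<-1<-2<-3<-45([NH:5]CC[N:3]5S(C)(=O)=O)<-[c]5([c]1(C)[c]2(C)[c-]3([c]45C)C)C`. The ketone carbon C4 sits in a six-membered ring fused to a pyrazole, and that pyrazole carries a methyl group on one carbon and a dichlorophenyl group on one nitrogen. The step is the reduction of a carbonyl group by an iridium hydride and the amine bound beside it. On Ir1 sit H1, N3 and N5, the two nitrogens closing a five-membered ring through two carbons, and N5 holds H5. The ligands on Ir1 at the start include pentamethylcyclopentadienyl and a mesylated ethylenediamine. The whole is neutral, as the charges drawn on the metal and on its ring cancel. At the start and at the end the two drawn molecules lie together as a single complex. The energies and geometries were computed with a neural network potential, OrbMol v2. In the drawing C4-H1 and O7-H5 form while Ir1-H1 and N5-H5 break.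

The forecaster was given the structures, the type of step, the method and a remark on the start, and no number. It reasoned that the electron-rich methylated ring and the neutral amine arm made H1 a good hydride, although the sulfonyl group on N3 drew density away and left the metal less hydridic than with a plain diamine. It judged that the same pull made H5 on N5 more acidic, which helped the proton's leg. The forecaster took the ketone for the weak partner, as the electron-rich pyrazole attached to C4 dulled the carbonyl and reduction gave up that conjugation. It reasoned that the fused ring added little strain, though the hindered ketone had to approach the crowded methylated ring. It pictured one concerted, uneven, outer-sphere saddle point, with hydride transfer well advanced and H5 still largely on N5, held to O7 by a strong hydrogen bond. It judged the gas-phase barrier moderate, as the starting minimum might already contain a hydrogen-bonded ketone. The forecaster judged the amido product, helped by nitrogen donation into the metal and by a hydrogen bond to the new alcohol, still mildly uphill, and it reasoned that an uphill step pointed to a somewhat late saddle point.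

Now for what the calculation found. OrbMol v2 imitates ωB97M-V/def2-TZVPD; a small network taught at that level on similar steps corrected its electronic energies. Electronic energies hold no zero-point energy, while a hydrogen moves in this step. The zero is the starting minimum, with gas-phase electronic energy. The step demands a climb of 23.2 kcal/mol to the saddle point. The start is one located arrangement of the partners, in one conformer, which need not be the lowest. On the barrier the forecaster gave 14.0 kcal/mol, which is 9.2 kcal/mol too low. Counted from the start, the final form is 10.2 kcal/mol higher. For the end minus the start the guess stood at 5.0 kcal/mol, 5.2 kcal/mol too low.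

Turn next to H1, which travels from Ir1 to C4. C4-H1 is 1.23 Å at the saddle point and 1.10 Å in the product form. On C4-H1 at the saddle the forecaster offered 1.48 Å, which is 0.25 Å too long. Ir1-H1 is 1.59 Å in the reactant form and 1.84 Å in the transition structure. On Ir1-H1 in the transition structure the forecaster gave 1.76 Å, which is 0.08 Å too short. The hydride still bridges metal and carbon at the transition state, nearer to carbon, while the proton is on the move. Then take H5, which travels from N5 to O7. N5-H5 moves from 1.02 Å in the reactant form to 1.19 Å in the transition state. No length is given for O7-H5 in the transition structure, where the method is less sure. In the product form O7-H5 measures 0.98 Å. At the saddle point the angle N5-H5-O7 comes to 166°. The frame around these hydrogens completes the picture. O7-C4 is 1.22 Å in the reactant form, 1.33 Å at the saddle point and 1.42 Å in the product form. Ir1-N5 runs from 2.15 Å through 2.09 Å in the transition state to 1.99 Å. Ir1-N3 goes from 2.14 Å in the reactant form to 2.09 Å at the saddle and to 2.01 Å in the product form.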